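`Br[c:9]1o[cH:6][cH:7][cH:4]1.C/[CH:8]=[CH:3]\C#N`

Two new bonds have to be made, C9-C3 and C6-C8, and the drawn structures show no bond that breaks outright. Three bonds lose their double-bond character: C9-C4 drops to a single bond, C7-C6 drops to a single bond, and C3-C8 drops to a single bond. C4-C7 rises to a double bond. The reacting atoms C9, C3, C8, C6, C7 and C4 form a ring of six atoms at the transition state. For the bromo member, the labelled reaction is `Br[c:9]1o[cH:6][cH:7][cH:4]1.C/[CH:8]=[CH:3]\C#N>>C[C@H:8]1[C@@H:6]2O[C@@:9](Br)([CH:4]=[CH:7]2)[C@H:3]1C#N`.

The nitrile `C/[CH:8]=[CH:3]\C#N` is the same in all four reactions: C3 bears the cyano group and C8 bears the methyl group. The other reactant is a furan. Its five-membered ring holds C9, the ring oxygen, C6, C7 and C4, with C9 and C6 as the two carbons bonded to the oxygen. C4 is bonded to C9, and C7 is bonded to C6. The pairing of the atoms is also common to the series: the substituted ring carbon C9 bonds to C3, and C6, which carries hydrogen alone, bonds to C8.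

What varies is the group on C9, and it therefore stands directly on a reacting atom. The furans are the bromo member `Br[c:9]1[cH:4][cH:7][cH:6]o1`, the methoxy member `CO[c:9]1[cH:4][cH:7][cH:6]o1`, the methylthio member `CS[c:9]1[cH:4][cH:7][cH:6]o1` and the chloro member `Cl[c:9]1[cH:4][cH:7][cH:6]o1`. As drawn, they fall into two pairs. In the bromo and chloro members, C9 carries a halogen atom and nothing beyond it. In the methoxy and methylthio members, C9 carries an atom that bears a methyl group in turn, oxygen in the one and sulfur in the other. Each of the four groups stands two bonds from the ring oxygen, and it stands two bonds from C3 in the product.

How high is the barrier in each member, and which other quantity changes along with it? What follows is electronic energy at ωB97M-V/def2-TZVP on geometries from B3LYP-D3(BJ)/def2-SVP in the gas phase wherever nothing else is named, with each barrier counted from the separated molecules. Taking one member from each pair, the calculation finds that the barrier in electronic energy above the separated molecules at ωB97M-V/def2-TZVP//B3LYP-D3(BJ)/def2-SVP in the gas phase for the bromo member, 20.5 kcal/mol, is higher than that for the methoxy member, 17.4 kcal/mol. The remaining two members give a second such comparison: the barrier in electronic energy above the separated molecules at ωB97M-V/def2-TZVP//B3LYP-D3(BJ)/def2-SVP in the gas phase for the methylthio member, 19.4 kcal/mol, and that for the chloro member, 20.4 kcal/mol, are about the same. The series as a whole covers a range of 3.1 kcal/mol between the lowest and the highest value of the barrier in electronic energy above the separated molecules at ωB97M-V/def2-TZVP//B3LYP-D3(BJ)/def2-SVP in the gas phase in the series.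

The reaction energy is the next quantity to set beside these barriers. Each product is a bicycle with an oxygen bridge between C9 and C6, such as `C[C@H:8]1[C@H:6]2[CH:7]=[CH:4][C@:9](Br)(O2)[C@H:3]1C#N` for the bromo member. In it, C9 holds the varied group, the ring oxygen, C4 and C3. For the four reactions, in rising order of the reaction energy in electronic energy between the separate, relaxed molecules of the two sides at ωB97M-V/def2-TZVP//B3LYP-D3(BJ)/def2-SVP in the gas phase: the methoxy member, -15.9 kcal/mol; the chloro member, -14.5 kcal/mol, and the bromo member, -14.4 kcal/mol, and the methylthio member, -13.7 kcal/mol, about the same.

Now the geometry of the transition state. C9-C3 is the new bond at the atom that carries the varied group. How long is it in each member? In the optimised structures, in rising order of the length of C9-C3 at the transition state: the bromo member, 2.28 Å, and the chloro member, 2.28 Å, about the same; the methylthio member, 2.39 Å, and the methoxy member, 2.40 Å, about the same. Does the barrier go along with this distance?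

Among the four members, in every pair that differs in both, the lower barrier in electronic energy above the separated molecules at ωB97M-V/def2-TZVP//B3LYP-D3(BJ)/def2-SVP in the gas phase goes with the longer C9-C3 distance at the transition state; in one further pair the barrier differs though that distance does not.

A length is one measure of a forming bond, and its bond order is another. By bond order is meant the Wiberg bond order in the IAO basis, at B3LYP-D3(BJ)/def2-SVP. How far has C9-C3 come in the two halogen members? In the calculation, C9-C3 has covered 35% of the way to its product bond order at the transition state of the bromo member, and C9-C3 has covered 35% of the way to its product bond order at the transition state of the chloro member. And in the two members with a methyl-bearing atom on C9? Here, C9-C3 has covered 27% of the way to its product bond order at the transition state of the methoxy member, and C9-C3 has covered 30% of the way to its product bond order at the transition state of the methylthio member.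

The other new bond is C6-C8, at the ring carbon that carries hydrogen alone. What share of its change in bond order has it made? In rising order of the share of its change in bond order that C6-C8 has made at the transition state: the bromo member, 54%, and the chloro member, 54%, about the same; the methoxy member, 60%, and the methylthio member, 61%, about the same. Does the barrier go along with this share?

Among the four members, in every pair that differs in both, the lower barrier in electronic energy above the separated molecules at ωB97M-V/def2-TZVP//B3LYP-D3(BJ)/def2-SVP in the gas phase goes with the larger share of its change in bond order that C6-C8 has made at the transition state; in one further pair the barrier differs though that share does not.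

The two forming bonds can also be compared within a single member. Which of them has come further in the methoxy and methylthio members? At the transition state of the methoxy member, C6-C8 is further along than C9-C3, and at the transition state of the methylthio member, C6-C8 is further along than C9-C3. How evenly do the two bonds change across the series? For the four members, in rising order of the synchronicity at the transition state: the methoxy member, 0.62, and the methylthio member, 0.66, about the same; the bromo member, 0.79, and the chloro member, 0.79, about the same.

What is the mean progress of the two bonds? On average the two forming bonds stand at 43% of their change in bond order at the transition state of the methoxy member, and on average the two forming bonds stand at 45% of their change in bond order at the transition state of the methylthio member. For the two halogen members, on average the two forming bonds stand at 45% of their change in bond order at the transition state of the bromo member, and on average the two forming bonds stand at 45% of their change in bond order at the transition state of the chloro member. Where, then, does the saddle point stand on the path from reactants to product? In the calculation, the transition state is central in all four members.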